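Let us start with what sits on the atoms that will react. In `N#CC[C:9](CC#N)=[S+:1][O-:6]` the sulfur S1 carries a formal positive charge and is double-bonded to C9. S1 also bears the oxygen O6, which carries a formal negative charge. Two cyanomethyl groups stand on C9. In `[CH:8]#[C:2]Cc1ncco1` the triple bond runs between C8, which bears a hydrogen, and C2, which bears a methylene group leading on to the oxazole ring. We therefore have two ends on each molecule: C9 and O6 on one, a terminal and an internal alkyne carbon on the other.

That gives a fork, with two ways of joining the ends. In the path called substituted carbon at oxygen, C9-C8 forms and O6-C2 forms: `N#CC[C:9](CC#N)=[S+:1][O-:6].c1coc(C[C:2]#[CH:8])n1>>N#CC[C:9]1(CC#N)[S:1][O:6][C:2](Cc2ncco2)=[CH:8]1`. In the path called substituted carbon at carbon, C9-C2 forms and O6-C8 forms: `N#CC[C:9](CC#N)=[S+:1][O-:6].c1coc(C[C:2]#[CH:8])n1>>N#CC[C:9]1(CC#N)[S:1][O:6][CH:8]=[C:2]1Cc1ncco1`. Both paths close a five-membered ring of C9, S1, O6 and the two alkyne carbons, and in both C9-S1 drops to a single bond and C2-C8 drops from a triple to a double bond. The products differ in where the methylene-oxazole arm ends up: on the ring carbon bonded to O6 in `N#CC[C:9]1(CC#N)[CH:8]=[C:2](Cc2ncco2)[O:6][S:1]1`, and on the ring carbon bonded to C9 in `N#CCC1(CC#N)SOC=C1Cc1ncco1`.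

What should the structures alone tell us? The forecaster reasoned that the two cyanomethyl groups would draw electrons out of the three-atom unit and leave its largest empty-orbital coefficient on C9. It reasoned that C9 should then seek the alkyne carbon richest in electrons. The forecaster thought that the alkyl-type arm on C2 would push filled-orbital density toward C8. The forecaster argued that the size of the cyanomethyl groups should also steer C9 to the less substituted carbon C8, and that the small oxygen O6 should take C2. The forecaster expected that the rival path would suffer from bringing the substituted carbon onto the doubly substituted C9. The forecaster expected that the substituted carbon at oxygen path would have the lower barrier. It reasoned that the gap should stay limited because the arm on C2 would donate only weakly.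

What follows is electronic energy at ωB97M-V/def2-TZVP on geometries from B3LYP-D3(BJ)/def2-SVP in the gas phase wherever nothing else is named, with each barrier counted from the separated molecules. We take the order of the two barriers now: the blind forecast that the substituted carbon at oxygen path would have the lower barrier holds: the barrier in electronic energy above the separated molecules at ωB97M-V/def2-TZVP//B3LYP-D3(BJ)/def2-SVP in the gas phase on the substituted carbon at oxygen path, 17.5 kcal/mol, is lower than that on the substituted carbon at carbon path, 20.3 kcal/mol. The blind forecast of 2.5 kcal/mol for the gap by which the substituted carbon at oxygen path would lie below the other, both barriers taken in electronic energy above the separated molecules at ωB97M-V/def2-TZVP//B3LYP-D3(BJ)/def2-SVP in the gas phase, came out 0.3 kcal/mol too small, which counts as a hit.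

Next we walk each path to its saddle point and ask how far the new bonds have come. Bond orders are Wiberg bond orders in the IAO basis and charges are IAO charges, at B3LYP-D3(BJ)/def2-SVP. In the transition state of either path the reacting atoms form a ring of five atoms. C9-C8 stands at 37% of its change in bond order at the transition state of the substituted carbon at oxygen path, and O6-C2 stands at 25% of its change in bond order. Turning to the other branch of the fork, C9-C2 stands at 32% of its change in bond order at the transition state of the substituted carbon at carbon path, and O6-C8 stands at 29% of its change in bond order. The transition state is early in both paths.

With both saddle points on the board, we can set the two barriers against each other: the barrier in electronic energy above the separated molecules at ωB97M-V/def2-TZVP//B3LYP-D3(BJ)/def2-SVP in the gas phase of the substituted carbon at oxygen path lies 2.8 kcal/mol below that of the substituted carbon at carbon path. The substituted carbon at oxygen path is favoured over the substituted carbon at carbon path, of the paths computed.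

What differs between the two saddle points in the charges? We begin at the ends of the three-atom unit. The charge on C9 at the transition state of the substituted carbon at carbon path, -0.12 e, and that at the transition state of the substituted carbon at oxygen path, -0.11 e, are about the same. At the other end, the charge on O6 at the transition state of the substituted carbon at oxygen path, -0.72 e, is more negative than that at the transition state of the substituted carbon at carbon path, -0.68 e. Now the alkyne carbons, which meet different atoms on the two paths. We read -0.24 e on C8 at the transition state of the substituted carbon at oxygen path and 0.07 e on C2. Beside these stand -0.09 e on C2 at the transition state of the substituted carbon at carbon path and -0.12 e on C8.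

Beyond the saddle points lie the two rings, and there the reaction energy in electronic energy between the separate, relaxed molecules of the two sides at ωB97M-V/def2-TZVP//B3LYP-D3(BJ)/def2-SVP in the gas phase on the substituted carbon at carbon path, -56.0 kcal/mol, is higher than that on the substituted carbon at oxygen path, -57.5 kcal/mol. We close with a second look at the pair of barriers: the barrier in electronic energy above the separated molecules at B3LYP-D3(BJ)/def2-SVP in the gas phase on the substituted carbon at oxygen path, 6.9 kcal/mol, is lower than that on the substituted carbon at carbon path, 8.0 kcal/mol.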